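`C/[C:3]([CH3:9])=[CH:7]/[CH:1]=[N:2]/Cc1ccccc1`

Let us stand at the board and read the left-hand structure from one end of the chain to the other. C3 carries two methyl groups, and the carbon of one of them is C9, which holds H9. C3 is doubly bonded to C7, C7 is singly bonded to C1, and C1 is doubly bonded to N2. N2 bears a benzyl group, and C7 and C1 each bear one hydrogen. Here is the step as drawn: `C/[C:3]([CH3:9])=[CH:7]/[CH:1]=[N:2]/Cc1ccccc1>>C[C:3](=[CH2:9])/[CH:7]=[CH:1]\[NH:2]Cc1ccccc1`.

As drawn, from left to right, this step is a [1,5] sigmatropic shift of hydrogen from a methyl group, cis to the imine carbon and facing the lone pair of nitrogen, to the nitrogen of a 1-azadiene, giving a dienamine.

On the right-hand side N2 carries the former H9 beside its benzyl group, and C9 has become a methylene end on C3. The other methyl group stays on C3 on both sides of the arrow, and the benzyl group stays on N2. So the drawing asks for two changes at H9: H9-N2 forms and H9-C9 breaks. Along the chain, in the same step, C9-C3 rises to a double bond, C3-C7 drops to a single bond, C7-C1 rises to a double bond and C1-N2 drops to a single bond. H9 is the one atom that changes partners, from C9 to N2, and the links between C9 and N2 swap between single and double. What the drawing leaves open is how high the path climbs and where on it the transition state stands; we take those up as we go.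

Two conventions go on the board before any energy. Unless something else is named, an energy here is an electronic energy at B3LYP-D3(BJ)/def2-SVP in the gas phase, and a barrier is counted from the minimum at the reactant end of the path. The charges are IAO charges and the bond orders are of Wiberg's kind, in the IAO basis.

We follow H9 between C9 and N2 from the reactant end, and we look at H9-N2 and H9-C9 here: 26% into the stretch of the path in which the bonds change, the electronic energy at B3LYP-D3(BJ)/def2-SVP in the gas phase stands at 16.2 kcal/mol above the minimum at the reactant end of the path; H9-N2 is 1.68 Å long (bond order 0.12), H9-C9 is 1.12 Å long (0.80).

Where does the transition state lie on this path? The transition state comes at 47% of the stretch of the path in which the bonds change. How high does the path stand there? The calculation gives a 25.6 kcal/mol barrier in electronic energy above the minimum at the reactant end of the path at B3LYP-D3(BJ)/def2-SVP in the gas phase. Beside it we place a 28.9 kcal/mol barrier in electronic energy above the minimum at the reactant end of the path at ωB97M-V/def2-TZVP//B3LYP-D3(BJ)/def2-SVP in the gas phase. How far have the bond changes come at that saddle point? Judged by how far the bond changes have come at the transition state, 51% on average (under 40% early, over 60% late), the transition state is central; the per cent of the stretch says where it lies on the way, which is another measure. The path has a single stage.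

We return to H9 between C9 and N2: 98% into the stretch of the path in which the bonds change, the electronic energy at B3LYP-D3(BJ)/def2-SVP in the gas phase stands at 9.7 kcal/mol above the minimum at the reactant end of the path; H9-N2 is 1.02 Å long (bond order 0.83), H9-C9 is 1.92 Å long (0.05). At 98% of that stretch the path is not yet at its end: the energy there lies 7.1 kcal/mol above the minimum at the product end of the path. For the step as a whole we find a reaction energy in electronic energy between the minima at the two ends of the path at B3LYP-D3(BJ)/def2-SVP in the gas phase that comes to 2.6 kcal/mol.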